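Take the reaction as drawn, `C[N+:7]([C-:2](Oc1ccccc1)[CH:9]=[CH2:6])=[CH2:1]>>C[N:7]1[C:2](Oc2ccccc2)=[CH:9][CH2:6][CH2:1]1`, and read off which groups sit on or next to its reacting atoms. As drawn, from left to right, this step is a 1,5-electrocyclisation of a C-vinyl azomethine ylide.

What do you find on the left? You find an open chain with two formal charges. N7 is positive and carries a methyl group, and its neighbour C2 is negative and carries a phenoxy group, attached through the oxygen. C1 is a methylene end, double-bonded to N7. C2 also bears the vinyl group, whose inner carbon is C9, with one hydrogen, and whose outer end is the methylene C6.

What do you find on the right? You find a neutral molecule with a five-membered ring of one nitrogen and four carbons. Read it round once: N7, C2, C9, C6, C1, and back to N7. Which bond is new? C1-C6 forms, joining the two methylene ends. Which bonds are gone? No pair of atoms loses its connection as drawn; what goes is one of the two links in each of two double bonds. N7-C1 drops to a single bond, C9-C6 drops to a single bond, and C2-C9 rises to a double bond. What of the two formal charges? The product carries neither.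

The energies are electronic, in the gas phase; by reaction energy is meant the difference between the reactant and the product, each at its lowest located minimum; the two levels differ in how the energy is computed, not in the structures: the geometries are those of B3LYP-D3(BJ)/def2-SVP. The reaction energy of this step is -37.8 kcal/mol at B3LYP-D3(BJ)/def2-SVP, -45.9 kcal/mol at ωB97M-V/def2-TZVP: a shift of -8.1 kcal/mol. For this class (124 counted steps), shifts run from -8.1 kcal/mol to -3.9 kcal/mol in eight cases of ten, with a median of -6.4 kcal/mol; this step is among those counted and lies at the lower end of that span. For a further step of this class, the estimate of the reaction energy at ωB97M-V/def2-TZVP is the value at B3LYP-D3(BJ)/def2-SVP less 6.4 kcal/mol, with a margin of 2.5 kcal/mol, as far as that span reaches from the median; what the margin covers is the shift's spread among the counted steps, not the error of either level. Applied to this step, the rule turns -37.8 kcal/mol into -44.2 kcal/mol (less 6.4 kcal/mol), where ωB97M-V/def2-TZVP gives -45.9 kcal/mol, 1.7 kcal/mol away, inside the margin.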